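As drawn, `C[C@H:2]1[CH:6]=[C:4](C=O)[CH2:5][C:7]1=[O:8]` and `COc1ccccc1[C:4]1=[CH:6][C@H:2](C)[C:7](=[O:8])[CH2:5]1` are five-membered ring ketones that differ in one group. In each, the carbonyl carbon C7 is joined to C2, which bears the methyl group, and to the methylene carbon C5. A double bond links C4 and C6, and C4 carries the group that varies: formyl in one member, 2-methoxyphenyl in the other. Both members lose carbon monoxide: C2-C7 and C5-C7 break, C2-C6 and C4-C5 rise to double bonds, C7-O8 rises to a triple bond, and C6-C4 drops to a single bond. For the formyl member the whole change is `C[C@H:2]1[CH:6]=[C:4](C=O)[CH2:5][C:7]1=[O:8]>>C/[CH:2]=[CH:6]/[C:4](C=O)=[CH2:5].[C-:7]#[O+:8]`. The varied group therefore stands on C4, an atom that lies directly beside C5, which loses its bond to C7.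

The forecaster reasoned that a group on C4 could help by taking up the electron density that would gather as C5-C7 stretched. The formyl group was expected to do this well, extending conjugation onto the developing C4-C5 double bond. The 2-methoxyphenyl group should be a weaker acceptor, and the forecaster reasoned that its ortho methoxy group would twist the ring and weaken overlap. The forecaster reasoned that both groups would also conjugate in the reactant and that C4 would lose no bond, which would limit the effect. The forecaster expected the formyl member to have the lower barrier, and it guessed a value for the gap between the two.

Energies are given in electronic energy at ωB97M-V/def2-TZVP//B3LYP-D3(BJ)/def2-SVP in the gas phase, unless something else is named, and a barrier is counted from the reactant at its lowest located minimum. The blind forecast that the formyl member would have the lower barrier holds: the barrier in electronic energy above the reactant at its lowest located minimum at ωB97M-V/def2-TZVP//B3LYP-D3(BJ)/def2-SVP in the gas phase for the 2-methoxyphenyl member, 55.8 kcal/mol, is higher than that for the formyl member, 52.9 kcal/mol. On the size of the gap, the blind forecast of 2.0 kcal/mol for the gap by which the formyl member would lie below the other, both barriers taken in electronic energy above the reactant at its lowest located minimum at ωB97M-V/def2-TZVP//B3LYP-D3(BJ)/def2-SVP in the gas phase, came out 0.9 kcal/mol too small, which counts as a hit. In the calculation, the barrier in electronic energy above the reactant at its lowest located minimum at ωB97M-V/def2-TZVP//B3LYP-D3(BJ)/def2-SVP in the gas phase of the 2-methoxyphenyl member lies 2.9 kcal/mol above that of the formyl member.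

The varied group stands on C4, beside C5. The first bond to ask about at the transition state is therefore the one at C5. C5-C7 at the transition state of the 2-methoxyphenyl member, 1.99 Å, is longer than that bond at the transition state of the formyl member, 1.93 Å. The other breaking bond lies on the opposite side of C7. C2-C7 at the transition state of the 2-methoxyphenyl member, 2.23 Å, is shorter than that bond at the transition state of the formyl member, 2.36 Å.

Lengths are one measure, and the change in bond order is another; the bond orders are of Wiberg's kind, in the IAO basis, at B3LYP-D3(BJ)/def2-SVP. The mean share of their change in bond order that the two breaking bonds have made at the transition state of the formyl member, 59%, and that at the transition state of the 2-methoxyphenyl member, 57%, are about the same. Taken bond by bond, at the transition state of the formyl member, C5-C7 is less advanced than C2-C7. As for how evenly the two bonds change, the synchronicity at the transition state of the 2-methoxyphenyl member, 0.88, is larger than that at the transition state of the formyl member, 0.79. On the place of the saddle point along the path, the transition state is central in both members.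

The step ends at a separated diene and carbon monoxide, and the reaction energy in electronic energy between the separate, relaxed molecules of the two sides at ωB97M-V/def2-TZVP//B3LYP-D3(BJ)/def2-SVP in the gas phase for the formyl member, 24.5 kcal/mol, and that for the 2-methoxyphenyl member, 24.8 kcal/mol, are about the same.

Does the C2-C7 distance at the transition state go along with the barrier in this pair?

In this pair the lower barrier in electronic energy above the reactant at its lowest located minimum at ωB97M-V/def2-TZVP//B3LYP-D3(BJ)/def2-SVP in the gas phase goes with the longer C2-C7 distance at the transition state.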